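`COc1ccc([C:5]2=[CH:6][C:4](=[O:10])[C:3](=[O:7])[O:9]2)cc1>>COc1ccc([C:5]([CH:6]=[C:4]=[O:10])=[O:9])cc1.[C-:3]#[O+:7]`

`FC(F)[C:5]1=[CH:6][C:4](=[O:10])[C:3](=[O:7])[O:9]1>>FC(F)[C:5]([CH:6]=[C:4]=[O:10])=[O:9].[C-:3]#[O+:7]`

As drawn, from left to right, either reaction is a loss of carbon monoxide from a furan-2,3-dione to an alpha-oxoketene.

Same in the 4-methoxyphenyl member and the difluoromethyl member: a five-membered ring with one ring oxygen, two neighbouring carbonyl groups and one carbon-carbon double bond. Atom by atom, O9 links C3 and C5, C3 carries O7, C4 carries O10, and C6 bears the one ring hydrogen, sits between C4 and C5, and is double-bonded to C5. Two bonds break in both reactions: O9-C3 and C3-C4. No bond forms as drawn. Those are the two ring bonds of C3, and O7 is the one atom left on it. What remains is an open chain running O9, C5, C6, C4, O10. O9-C5 rises to a double bond, and C5 is now a ketone carbon. C6-C5 drops to a single bond. C4-C6 rises to a double bond, and C4 is now the ketene carbon bearing O10. C3-O7 rises to a triple bond.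

The one change is the group on C5. The 4-methoxyphenyl member has a benzene ring there, with a methoxy group para to the bond to C5. The difluoromethyl member has a carbon bearing two fluorines and one hydrogen. Either group stands on an atom of O9-C5 and C6-C5, next to O9, which is one end of a breaking bond, and two bonds from C3. No bond inside the group breaks or forms. Products in both: the alpha-oxoketene, carrying the group on C5, and carbon monoxide from C3 and O7.

Both levels use one set of geometries, optimised at B3LYP-D3(BJ)/def2-SVP; the numbers compared are electronic energies in the gas phase; which barrier is the lower is said only for gaps over 1.0 kcal/mol; a barrier means, for both members, the height above the reactant at its lowest located minimum.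

At B3LYP-D3(BJ)/def2-SVP the calculation gives 29.2 kcal/mol for the 4-methoxyphenyl member and 23.9 kcal/mol for the difluoromethyl member, a gap of 5.3 kcal/mol with the difluoromethyl member as the lower.

The 4-methoxyphenyl member's barrier stands at 28.7 kcal/mol and the difluoromethyl member's at 24.6 kcal/mol at ωB97M-V/def2-TZVP: the two lie 4.1 kcal/mol apart, and the difluoromethyl member has the lower barrier.

Set against B3LYP-D3(BJ)/def2-SVP, ωB97M-V/def2-TZVP moves the 4-methoxyphenyl member's barrier by -0.5 kcal/mol and the difluoromethyl member's by +0.7 kcal/mol; the gap between the two, counted as the difluoromethyl member's barrier less the 4-methoxyphenyl member's, changes from -5.3 kcal/mol to -4.1 kcal/mol, by 1.2 kcal/mol.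

Taking the counted pairs of the class together, 345 pairs of 238 reactions, 0.7 kcal/mol is the median size of a barrier's move and 0.5 kcal/mol that of a gap's; eight of ten gaps move by 1.9 kcal/mol or less; of the 196 pairs whose gap is called at B3LYP-D3(BJ)/def2-SVP, the order at ωB97M-V/def2-TZVP is the same in 171, the reverse in 2 and too close to call in 23; this pair is among those counted.

If a further pair of this class is in question, the gap at B3LYP-D3(BJ)/def2-SVP carries over to ωB97M-V/def2-TZVP as it is, within 1.9 kcal/mol in eight cases of ten; against a gap's 0.5 kcal/mol, a barrier's own median move is 0.7 kcal/mol: more, but not twice as much; what is counted is what the change of level does to a pair's gap, not the error of either level.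

The gap of this pair moves by 1.2 kcal/mol, which lies within the 1.9 kcal/mol that covers eight cases of ten; the pair's order holds: the difluoromethyl member has the lower barrier at B3LYP-D3(BJ)/def2-SVP and at ωB97M-V/def2-TZVP.

How often such an estimate holds was counted on some computed cases of the class; for further cases it may hold less often.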